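Look at the bonds in `C[C:2](/[CH:4]=[CH:8]/c1ccc(C(F)(F)F)cc1)=[N+:9]=[N-:1]>>C[C:2]1=[CH:4][C@@H:8](c2ccc(C(F)(F)F)cc2)[N:1]=[N:9]1`: C8-N1 has to be made, and no bond has to break outright.

The step drawn here, read from left to right, is a 1,5-electrocyclisation of a vinyldiazo compound to a 3H-pyrazole.

Now read the rest of the drawing with me. C4-C2 rises to a double bond, and C8-C4 and C2-N9 each drop to a single bond. C2 carries a methyl group, while C8 carries a hydrogen and a benzene ring bearing a trifluoromethyl group. The chain runs N1, N9, C2, C4, C8, so joining its two ends closes a ring. The product is a five-membered ring.

What do you need to ask? How far apart are the two ring-closing atoms at the transition state, how far have the bonds come, and how high is the climb?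

Take the distance. The calculation shows C8-N1 measuring 2.27 Å at the transition state, against C8-N1 measuring 1.50 Å at the product end of the path.

How far has the bonding come? For this question, by bond order is meant the Wiberg bond order in the IAO basis, by charge the IAO charge, at B3LYP-D3(BJ)/def2-SVP. C8-N1 has made 34% of its change in bond order at the transition state. The optimised saddle point has C8-N1 with a bond order of 0.38, C4-C2 with a bond order of 1.49 and C8-C4 with a bond order of 1.34. Between the two nitrogens you find N9-N1 with a bond order of 2.14.

Does charge gather at the ends of the new bond? Set a charge of -0.17 e on C8 at the reactant end of the path beside a charge of -0.18 e on C8 at the transition state. Then set a charge of -0.12 e on N1 at the reactant end of the path beside a charge of -0.09 e on N1 at the transition state.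

Where on the path does that put you? This is an early transition state, and along the path the bonds change in one stage.

Now for the energy. From here on, unless the sentence names something else, read every energy as electronic energy at ωB97M-V/def2-TZVP on geometries from B3LYP-D3(BJ)/def2-SVP in the gas phase and every barrier as measured from the minimum at the reactant end of the path. How high is the climb? The step has a barrier that comes to 22.6 kcal/mol in electronic energy above the minimum at the reactant end of the path at ωB97M-V/def2-TZVP//B3LYP-D3(BJ)/def2-SVP in the gas phase. And where does it end? The step closes with a reaction energy that comes to -12.3 kcal/mol in electronic energy between the minima at the two ends of the path at ωB97M-V/def2-TZVP//B3LYP-D3(BJ)/def2-SVP in the gas phase.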